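`COC[C@@H:8](C)[CH2:4][O:6][CH:2]=[O:1]>>COC[C:8](C)=[CH2:4].[O:6]=[CH:2][OH:1]`

`C[C@@H:8](c1ccc([N+](=O)[O-])cc1)[CH2:4][O:6][CH:2]=[O:1]>>C[C:8](c1ccc([N+](=O)[O-])cc1)=[CH2:4].[O:6]=[CH:2][OH:1]`

The two reactions drawn here belong to one class: read from left to right, each is an ester pyrolysis (syn elimination of an acid from a carboxylic or carbonic ester).

In both the methoxymethyl member and the 4-nitrophenyl member, the reactant is a formate ester of a primary alcohol. The formyl carbon C2 carries a double bond to O1 and a single bond to the ester oxygen O6. O6 is bonded to the methylene carbon C4, and C4 to the tertiary carbon C8, which bears H8 and a methyl group. The H8-O1 bond forms, and the H8-C8 bond and the C4-O6 bond break. In the same step, C8-C4 rises to a double bond, O6-C2 rises to a double bond and C2-O1 drops to a single bond. The reacting atoms H8, C8, C4, O6, C2 and O1 form a ring of six atoms at the transition state. The one group that differs is the remaining substituent on C8, an atom that loses its bond to hydrogen and gains a double bond. In the methoxymethyl member, that substituent is a methylene carbon carrying a methoxy oxygen. In the 4-nitrophenyl member, C8 is bonded directly to a benzene ring, with the nitro group at the para position. Both members give formic acid, made up of O6, C2, O1 and H8, and an alkene in which C4 is the methylene end and C8 carries the methyl group and the varied group.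

Electronic energy and the level B3LYP-D3(BJ)/def2-SVP apply to every barrier here; at 1.0 kcal/mol or less a gap counts as too close to call; the two barriers have the same kind of zero: the reactant at its lowest located minimum; both media use one set of geometries, optimised in the gas phase. In the gas phase, the methoxymethyl member has a barrier of 50.4 kcal/mol and the 4-nitrophenyl member one of 45.9 kcal/mol, a gap of 4.5 kcal/mol with the 4-nitrophenyl member as the lower. In a conductor-like polarizable continuum model of toluene one finds a barrier of 49.5 kcal/mol for the methoxymethyl member and of 45.9 kcal/mol for the 4-nitrophenyl member; the 4-nitrophenyl member's is the lower by 3.6 kcal/mol. The barriers move by -0.9 kcal/mol for the methoxymethyl member and by 0.0 kcal/mol for the 4-nitrophenyl member between the gas phase and the conductor-like model of toluene; the gap, the 4-nitrophenyl member's barrier less the methoxymethyl member's, goes from -4.5 kcal/mol to -3.6 kcal/mol: a move of 0.9 kcal/mol. Among 195 counted pairs that 216 reactions of the class form, the sizes of the moves have these medians: 0.4 kcal/mol for a barrier, 0.4 kcal/mol for a gap; for eight of ten gaps the move is 0.8 kcal/mol or less; 136 of the pairs have a gap that is called in the gas phase: in the conductor-like model of toluene the order is kept in 130 of these, turned round in none and too close to call in 6; the count takes in this pair too. Should a further pair of this class come up, what the gap is in the gas phase serves as the estimate in the conductor-like model of toluene, and eight of ten stay within 0.8 kcal/mol of that; a barrier's own median move, 0.4 kcal/mol, does not exceed a gap's 0.4 kcal/mol; these numbers leave aside how near the continuum model comes to the truth. For this pair the gap's move is 0.9 kcal/mol: beyond the 0.8 kcal/mol that covers eight cases of ten; the order of the two holds, with the 4-nitrophenyl member the lower in the gas phase as in the conductor-like model of toluene.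

How often such an estimate holds was counted on some computed cases of the class; for further cases it may hold less often.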